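The forecaster's first thought on seeing `C[Si:2](C)(c1cccc(C(F)(F)F)c1)[CH2:5][C:7]#[N:1]>>C[Si:2](C)(c1cccc(C(F)(F)F)c1)[N:1]=[C:7]=[CH2:5]` was that silicon would have to reach across the nitrile unit and bridge C5 and N1 on its way over.

Reading the drawing plainly, silicon in the starting material carries two methyl groups, an aryl ring with a trifluoromethyl group in the meta position, and the methylene carbon C5. C5 is bonded to the nitrile carbon C7, and C7 is triple-bonded to N1. In the product silicon sits on N1, and C7 has a double bond on either side, one to N1 and one to C5. Si2-C5 breaks and Si2-N1 forms. C5-C7 rises to a double bond, and C7-N1 drops from a triple to a double bond. The step drawn here, read from left to right, is a 1,3 shift of silicon from carbon to nitrogen in alpha-silyl nitriles.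

The forecaster reasoned that silicon could tolerate a bridged arrangement with five groups around it. It reasoned that the nitrogen lone pair should start donating into silicon while the bond to C5 was still largely intact. The forecaster judged that closing the ring and bending the nitrile out of its straight line would set the height of the barrier. The forecaster reasoned that the aryl ring would pull electron density from silicon and make it a better acceptor for nitrogen. That help was expected to be small because the ring stands one bond away from silicon. It reasoned that nitrogen would bind silicon strongly, so the new contact should be fairly well developed at the transition state. The forecaster pictured the bond from silicon to C5 as stretched at that point. With both bonds partly changed, the transition state should lie roughly midway along the path.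

Now for the calculation, and energy comes first. For the energies here, unless the sentence names something else, read every energy as electronic energy at ωB97X-D/def2-TZVP on geometries from B3LYP-D3(BJ)/def2-SVP in the gas phase and every barrier as measured from the minimum at the reactant end of the path. The climb over to nitrogen comes out as a 55.0 kcal/mol barrier at ωB97X-D/def2-TZVP//B3LYP-D3(BJ)/def2-SVP in the gas phase, in electronic energy, above the minimum at the reactant end of the path. The blind forecast of 32.0 kcal/mol for the barrier in electronic energy above the minimum at the reactant end of the path at ωB97X-D/def2-TZVP//B3LYP-D3(BJ)/def2-SVP in the gas phase turned out 23.0 kcal/mol too low. The overall balance of the step is a reaction energy of 9.2 kcal/mol at ωB97X-D/def2-TZVP//B3LYP-D3(BJ)/def2-SVP in the gas phase, in electronic energy, between the minima at the two ends of the path.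

Next comes the geometry, starting with the bond that must go. The starting material has an Si2-C5 distance of 1.93 Å at the reactant end of the path. The optimised structure at the top of the climb has an Si2-C5 distance of 2.49 Å at the transition state. The forecast of 2.25 Å for Si2-C5 turned out 0.24 Å too short. The incoming nitrogen shows an Si2-N1 distance of 2.28 Å. The forecast of 2.05 Å for Si2-N1 turned out 0.23 Å too short. The finished bond in the product comes to an Si2-N1 distance of 1.77 Å at the product end of the path.

Lengths tell only part of the story, and bond orders and charges add the rest. Here the bond orders are of Wiberg's kind, in the IAO basis and the charges are IAO charges, at B3LYP-D3(BJ)/def2-SVP. The two bonds at silicon carry a bond order of 0.21 for Si2-N1 at the transition state and a bond order of 0.22 for Si2-C5. The chain between them shows a bond order of 1.34 for C5-C7 and a bond order of 2.32 for C7-N1. Silicon carries a charge of 1.11 e on Si2 at the reactant end of the path and a charge of 1.24 e on Si2 at the transition state. The nitrile nitrogen carries a charge of -0.26 e on N1 at the reactant end of the path and a charge of -0.39 e on N1 at the transition state. The methylene carbon carries a charge of -0.56 e on C5 at the reactant end of the path and a charge of -0.54 e on C5 at the transition state.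

How far have the two bonds at silicon come? Si2-C5 has made 75% of its change in bond order. Si2-N1 has made 24% of its change in bond order. At the transition state, Si2-N1 is less advanced than Si2-C5. The forecaster's guess that nitrogen would start bonding to silicon while the bond to C5 was still largely intact is not borne out. On average the two forming and breaking bonds stand at 49% of their change in bond order at the transition state. The calculation also gives a synchronicity of 0.48 at the transition state. The path has a single stage. The blind forecast that the transition state would be central holds: this is a central transition state.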